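`C/[CH:8]=[CH:6]\N.[H]/[N:5]=[N:3]\[OH:1]`

Reading this as somebody who makes molecules and wants to see where the atoms go, I begin with the ring. Five atoms carry the whole event: O1, H1, C8, C6 and N3. In the starting pair, `C/[CH:8]=[CH:6]\N` brings the carbon-carbon double bond C6-C8, with the amino group on C6 and a methyl group on C8. Its partner `[H]/[N:5]=[N:3]\[OH:1]` brings a hydroxyl group, O1 with H1, sitting on N3, and N3 is doubly bonded to N5. The product is `[H]/[N:5]=[N+:3](\[O-:1])[C@@H:6](N)[CH2:8]C`.

Comparing the drawings gives the list of changes. C6-N3 forms. C8-H1 forms. O1-H1 breaks. C6-C8 drops to a single bond. In the product N3 carries a formal positive charge and O1 a formal negative one, and C6 has become a stereocentre bearing the amino group.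

That leaves the open questions. Where do the atoms of the ring stand near the reactant end of the path? How high is the climb, and where on the path does the top lie? Does the hydrogen cross from oxygen to carbon in the same motion in which carbon and nitrogen join, or is there an order among these events?

Two conventions are needed for what comes next. On the energy side, energies are given in electronic energy at B3LYP-D3(BJ)/def2-SVP in the gas phase, unless something else is named, and a barrier is counted from the complex of the two partners. On the bonding side, by bond order is meant the Wiberg bond order in the IAO basis.

The place to look near the reactant end is H1, between its oxygen and the carbon that will take it, and then the gap between C6 and N3. The calculation finds that at 1% of the stretch of the path in which the bonds change the electronic energy at B3LYP-D3(BJ)/def2-SVP in the gas phase is 8.5 kcal/mol above the complex of the two partners, with C6-N3 at 2.55 Å (bond order 0.03), C8-H1 at 1.79 Å (0.11), O1-H1 at 1.01 Å (0.72).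

Next comes the top of the hill. The calculation puts there a barrier of 18.9 kcal/mol in electronic energy above the complex of the two partners at B3LYP-D3(BJ)/def2-SVP in the gas phase. On the same geometries, the second method gives a barrier of 24.3 kcal/mol in electronic energy above the complex of the two partners at ωB97M-V/def2-TZVP//B3LYP-D3(BJ)/def2-SVP in the gas phase. As for its place, the transition state comes at 19% of the stretch of the path in which the bonds change.

Now the question of sequence. For the hydrogen and its two partners, the calculation finds that along the path O1-H1 and C8-H1 change together. For the carbon-nitrogen link, along the path C6-N3 lags behind C8-H1.

What remains is the product side of the path. There the thing to watch is the distance from C6 to N3, with a glance at how H1 is held by then. The calculation finds that at 75% of the stretch of the path in which the bonds change the electronic energy at B3LYP-D3(BJ)/def2-SVP in the gas phase is 2.3 kcal/mol above the complex of the two partners, with C6-N3 at 1.94 Å (bond order 0.52), C8-H1 at 1.10 Å (0.89), O1-H1 at 2.00 Å (0.04).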